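I start with the two molecules as drawn, `C1CC1[N+:5](=[CH2:7])[O-:4]` and `C/[CH:9]=[CH:2]/C=O`. In the first, N5 carries a cyclopropyl group, a formal positive charge and a double bond to the methylene carbon C7. O4 sits on N5 with a formal negative charge. In the second, C9 and C2 share a double bond. C9 bears a methyl group. C2 bears the aldehyde group.

Now the product, `C[C@H:9]1[CH2:7][N:5](C2CC2)[O:4][C@@H:2]1C=O`. I trace its ring: C9, C7, N5, O4, C2, and back to C9. That ring has five members. So two new bonds are needed. C7-C9 forms. O4-C2 forms. C7-N5 drops to a single bond. C9-C2 drops to a single bond. The methyl group stays on C9 and the aldehyde group stays on C2, so both end up as neighbours on the new ring. The cyclopropyl group stays on N5.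

At the saddle point the reacting atoms form a ring of five atoms. The approach is endo, and the aldehyde's carbonyl group is s-cis to the reacting C9-C2 double bond.

Next I want an energy, and I fix the convention: energies are given in electronic energy at B3LYP-D3(BJ)/def2-SVP in the gas phase, unless something else is named, and a barrier is counted from the separated molecules. The saddle point and the minima on both sides were optimised at B3LYP-D3(BJ)/def2-SVP. Every other level is a single point on those geometries.

How high is the barrier at the geometry's own level? What do the other two levels give on the same structures? I take the barrier at all three side by side: on the geometries optimised at B3LYP-D3(BJ)/def2-SVP, the saddle point's and those of the minima on both sides, the barrier in electronic energy above the separated molecules in the gas phase comes to 6.5 kcal/mol at B3LYP-D3(BJ)/def2-SVP, 12.0 kcal/mol at M06-2X/6-311+G(d,p) and 13.1 kcal/mol at ωB97M-V/def2-TZVP.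

I turn to the shifts, one level at a time. Set against B3LYP-D3(BJ)/def2-SVP, M06-2X/6-311+G(d,p)//B3LYP-D3(BJ)/def2-SVP raises the barrier, counted from the separated molecules, by 5.5 kcal/mol, both in electronic energy in the gas phase. Set against B3LYP-D3(BJ)/def2-SVP, ωB97M-V/def2-TZVP//B3LYP-D3(BJ)/def2-SVP raises the barrier, counted from the separated molecules, by 6.6 kcal/mol, both in electronic energy in the gas phase.

What does each level give for the reaction energy? At the geometry's own level the calculation finds a -25.5 kcal/mol reaction energy in electronic energy between the separate, relaxed molecules of the two sides at B3LYP-D3(BJ)/def2-SVP in the gas phase. The second level yields a -30.7 kcal/mol reaction energy in electronic energy between the separate, relaxed molecules of the two sides at M06-2X/6-311+G(d,p)//B3LYP-D3(BJ)/def2-SVP in the gas phase. The third comes to a -30.6 kcal/mol reaction energy in electronic energy between the separate, relaxed molecules of the two sides at ωB97M-V/def2-TZVP//B3LYP-D3(BJ)/def2-SVP in the gas phase.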